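Start with the groups, and read them off the reaction as drawn: `C[CH:3]=[N+:2]=[N-:4].C[C:8]1=[C:9](C)C(=O)OC1=O>>C[C@@H:3]1[N:2]=[N:4][C@:9]2(C)C(=O)OC(=O)[C@:8]12C`. What sits on C3? One hydrogen and a methyl group, and C3 is doubly bonded to N2, which carries a formal plus charge, while the terminal N4 carries a formal minus charge. What sits on C8 and C9? Each bears a methyl group and a carbonyl carbon of the anhydride ring, and the two are joined by that ring's double bond. The anhydride ring has five atoms: C8, C9, two carbonyl carbons and one oxygen.

So you have a three-atom unit, C3, N2 and N4, and a two-atom unit, C8 and C9. Which bonds must form? Read the product: C3 is bonded to C8 and N4 is bonded to C9, so C3-C8 forms and N4-C9 forms. Does it matter which ring carbon C3 meets? As drawn it does not: C8 and C9 carry the same groups, and the anhydride reads the same from either end.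

What happens to the bonds already there? C3-N2 drops to a single bond, and C8-C9 drops to a single bond. N2-N4 is drawn as a double bond on both sides of the arrow. Do the nitrogens leave? No: both stay in the product, and their formal charges are gone. The three methyl groups and the two carbonyl groups stay untouched. In the product, C3, N2, N4, C9 and C8 make a new five-membered ring, fused to the anhydride ring. C3, C8 and C9 each end with four single bonds, and each is a stereocentre as drawn.

At the saddle point the reacting atoms form a ring of five atoms. How high does that saddle point stand?

Energies are electronic, at B3LYP-D3(BJ)/def2-SVP; the barrier is counted from the complex of the two partners; each number in a solvent rests on single points at the gas-phase geometries and is set against the gas phase; 0.5 kcal/mol or less counts as about the same. The calculation finds a barrier of 14.3 kcal/mol in the gas phase. In the conductor-like model acetonitrile lowers the barrier by 2.6 kcal/mol and toluene lowers it by 1.3 kcal/mol. In SMD acetonitrile lowers the barrier by 2.2 kcal/mol and toluene lowers it by 0.6 kcal/mol. For toluene SMD leaves the barrier 0.7 kcal/mol above the conductor-like model's, the larger of the two gaps between the models. By charge is meant the IAO charge. The labelled atoms are C3, N2 and N4 of the diazo unit and C8 and C9 of the anhydride ring; at them C3-C8 and N4-C9 form, C3-N2 and C8-C9 drop to a single bond, and N2-N4 is drawn double on both sides. The labelled atoms bear 0.24 e less charge, whatever its sign, at the transition state than at the reactant end of the path. Take 100 steps computed alike whose labelled atoms bear over 0.10 e less charge, signs aside, at the transition state: acetonitrile in the conductor-like model lowers the barrier in 30 of them, leaves it about the same in 35 and raises it in 35; this step is among the 30 with the lower barrier; in SMD acetonitrile lowers this step's barrier.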